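The structures in `O=C[C:4]1=[C:6](c2ccccc2)[C@@H:1]2CC[C@H:8]1[C:2]2=[O:7]>>O=C[C:4]1=[CH:8]CC[CH:1]=[C:6]1c1ccccc1.[C-:2]#[O+:7]` place a formyl group on C4 and a phenyl group on C6, the two carbons of the carbon-carbon double bond in the bicyclic core. Next to them stand the ring-junction carbons: C8 is bonded to C4, and C1 is bonded to C6. Each of these two junction carbons bears one hydrogen. Three bridges link C1 and C8: the alkene unit made of C6 and C4, a pair of unlabelled methylene groups, and the lone carbonyl carbon C2, which carries O7. The formyl and phenyl groups therefore stand one bond away from the junction carbons and two bonds away from C2. As drawn, the reactant holds a six-membered carbocycle, made of C1, C6, C4, C8 and the two methylene carbons, and the carbonyl bridge spans it.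

The product side shows what leaves. C2 and O7 depart as carbon monoxide, and the six-membered ring stays behind as a cyclohexadiene with the formyl and phenyl groups on neighbouring carbons. Two bonds break: C1-C2 and C8-C2. Within the ring, C1-C6 rises to a double bond, C4-C8 rises to a double bond, and C6-C4 drops to a single bond. The departing fragment is drawn with a double bond in the reactant and a triple bond in the product. The methylene groups carry no bond that changes as drawn. How high is the barrier to this loss of the carbonyl bridge?

Energies are electronic, at B3LYP-D3(BJ)/def2-SVP; the barrier is counted from the minimum at the reactant end of the path; each number in a solvent rests on single points at the gas-phase geometries and is set against the gas phase; 0.5 kcal/mol or less counts as about the same. For this step the calculation gives a barrier of 35.4 kcal/mol in the gas phase. In the conductor-like model acetonitrile raises the barrier by 2.1 kcal/mol and toluene raises it by 1.1 kcal/mol. In SMD acetonitrile raises the barrier by 3.1 kcal/mol and toluene raises it by 2.2 kcal/mol. The two continuum models part most for toluene: SMD gives a barrier 1.1 kcal/mol higher than the conductor-like model. Charges are IAO charges. The labelled atoms are the ring-junction carbons C1 and C8, the alkene carbons C4 and C6, the carbonyl carbon C2 and its oxygen O7; at them C1-C2 and C8-C2 break, C1-C6 and C4-C8 rise to double bonds, C6-C4 drops to a single bond, and C2-O7 goes from the double bond drawn in the reactant to the triple bond drawn in carbon monoxide. At the transition state the labelled atoms bear 0.47 e less charge, signs aside, than at the reactant end of the path. In every 100 steps computed alike whose labelled atoms bear over 0.10 e less charge, signs aside, at the transition state, acetonitrile in the conductor-like model lowers the barrier in 31, raises it in 33 and leaves it about the same in 36: this step belongs to the 33 with the higher barrier; in SMD acetonitrile raises this step's barrier.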